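What does this allyl sulfinate do to its bonds on the way to the sulfone, and how high is the barrier of that step?

Start with what sits on the reacting atoms in the step as drawn: `C[C:5](=[CH2:2])[CH2:3][O:4][S@:9](=O)c1cccc([N+](=O)[O-])c1>>C[C:5]([CH2:2][S:9](=O)(c1cccc([N+](=O)[O-])c1)=[O:4])=[CH2:3]`. As drawn, from left to right, this step is a [2,3] rearrangement of an allyl sulfinate to an allyl sulfone.

In the sulfinate, the alkene carbon C5 carries a methyl group and is doubly bonded to the methylene end C2. Its other neighbour is the methylene carbon C3, which bears the oxygen O4. That oxygen links C3 to the sulfur S9. S9 carries a second oxygen, drawn with a double bond, and an aryl ring whose nitro group stands meta to the sulfur; the configuration at S9 is drawn as defined. The two ends of this chain, C2 and S9, are joined through C5, C3 and O4.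

Now take the bonds one at a time. The C3-O4 bond breaks and the C2-S9 bond forms. C2-C5 drops to a single bond, C5-C3 rises to a double bond, and O4-S9 rises to a double bond. At the saddle point, the reacting atoms C2, C5, C3, O4 and S9 form a ring of five atoms. In the sulfone, S9 bears two doubly bonded oxygens, the aryl ring and the methylene carbon C2, and it is no stereocentre; C3 is the methylene end of the new alkene.

Barriers from the reactant at its lowest located minimum, in electronic energy, in the gas phase, on geometries optimised at B3LYP-D3(BJ)/def2-SVP. From M06-2X/def2-TZVP to ωB97M-V/def2-TZVP this step's barrier goes from 38.9 kcal/mol to 37.5 kcal/mol: by -1.4 kcal/mol. The median move among 98 steps of its class computed alike is -1.5 kcal/mol; eight of ten of those steps lie between -1.9 kcal/mol and -1.1 kcal/mol: this step lies inside that span. The class's median added to the barrier at M06-2X/def2-TZVP estimates the barrier at ωB97M-V/def2-TZVP for a next step computed alike, 0.4 kcal/mol being the allowance: eight of ten or more of the steps counted came within the allowance. This step's own barriers, 38.9 kcal/mol at M06-2X/def2-TZVP and 37.5 kcal/mol at ωB97M-V/def2-TZVP, differ by 1.4 kcal/mol; the sum comes to 37.4 kcal/mol with the median, 0.1 kcal/mol away: within the allowance. This step does not belong to the 98 steps counted.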